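`COC[N:9]=[N+:5]=[N-:8].C/[CH:1]=[CH:6]/[N+](=O)[O-]`

Study notes on one step, for later use.

The ring to keep in view has five atoms: N9, N5 and N8 from the azide chain, C1 and C6 from the alkene. Reaction as drawn: `COC[N:9]=[N+:5]=[N-:8].C/[CH:1]=[CH:6]/[N+](=O)[O-]>>COC[N:9]1[N:5]=[N:8][C@@H:1](C)[C@@H:6]1[N+](=O)[O-]`. As drawn, from left to right, this step is a 1,3-dipolar cycloaddition of an azide to an alkene.

Left side, azide: the chain runs N9, N5, N8, with a formal plus charge on N5 and a formal minus charge on N8. N9 also carries the methoxymethyl group, and N8 is the end of the chain. Left side, alkene: C1 carries the methyl group and C6 carries the nitro group. A double bond joins C1 and C6, and each of the two carbons has one hydrogen.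

The right side holds a ring with N9 bonded to N5, N5 to N8, N8 to C1, C1 to C6 and C6 back to N9. Two bonds form: N9-C6 and N8-C1. So N9 bonds to the carbon with the nitro group, and N8 bonds to the carbon with the methyl group. C6-C1 drops to a single bond, and N9-N5 drops to a single bond. N5 and N8 are drawn with a double bond on both sides, and the formal charges on these two atoms are gone on the right. N9 keeps the methoxymethyl group, C1 keeps the methyl group, and C6 keeps the nitro group.

Two conventions for everything below. Here the level is B3LYP-D3(BJ)/def2-SVP in the gas phase, energies are told in electronic energy and a barrier is measured from the complex of the two partners, save where something else is named. By bond order is meant the Wiberg bond order in the IAO basis, by charge the IAO charge.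

The atoms to look at are the pairs N9 with C6 and N8 with C1. 3% of the way along the stretch of the path in which the bonds change, the electronic energy at B3LYP-D3(BJ)/def2-SVP in the gas phase lies 8.5 kcal/mol above the complex of the two partners; N9-C6 measures 2.50 Å (bond order 0.06), N8-C1 measures 2.56 Å (0.07).

Where does the transition state lie? The transition state comes at 48% of the stretch of the path in which the bonds change.

How high does it stand? The computed climb comes out as a barrier of 20.0 kcal/mol in electronic energy above the complex of the two partners at B3LYP-D3(BJ)/def2-SVP in the gas phase. Beside it stands a barrier of 24.7 kcal/mol in electronic energy above the complex of the two partners at ωB97M-V/def2-TZVP//B3LYP-D3(BJ)/def2-SVP in the gas phase.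

Is this transition state early or late? Early or late is judged here by the bond orders: on average the two forming bonds have come 38% of their way at the transition state (early under 40%, late over 60%), which makes it early; the place on the way, in per cent of the stretch, is a second measure. The path has a single stage.

Back to the same pairs, N9 with C6 and N8 with C1. 98% of the way along the stretch of the path in which the bonds change, the electronic energy at B3LYP-D3(BJ)/def2-SVP in the gas phase lies 10.3 kcal/mol below the complex of the two partners; N9-C6 measures 1.55 Å (bond order 0.93), N8-C1 measures 1.53 Å (0.95). At 98% of that stretch the path is not yet at its end: the energy there lies 8.3 kcal/mol above the minimum at the product end of the path. The calculation gives a reaction energy of -18.6 kcal/mol in electronic energy between the minima at the two ends of the path at B3LYP-D3(BJ)/def2-SVP in the gas phase.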